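Start with the groups on the reacting atoms in `COC(=O)[C:1]#[N+:2][O-:3].C[C:4](c1ncco1)=[S:8]>>COC(=O)[C:1]1=[N:2][O:3][C@@:4](C)(c2ncco2)[S:8]1`. Partner A is `COC(=O)[C:1]#[N+:2][O-:3]`, which bears C1, N2 and O3, and partner B is `C[C:4](=[S:8])c1ncco1`, which bears C4 and S8. C1 carries the methyl ester group and is triply bonded to N2, and N2 bears O3, with a formal positive charge on N2 and a formal negative charge on O3. C4 carries a methyl group and an oxazole ring, and it is doubly bonded to S8.

The step drawn here, read from left to right, is a 1,3-dipolar cycloaddition of a nitrile oxide to a thiocarbonyl group.

What has to change? Two bonds form, C1-S8 and O3-C4, and the product is a five-membered ring holding C1, N2, O3, C4 and S8. S8-C4 drops to a single bond, and C1-N2 is drawn triple on the left and double on the right.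

Which pairing of frontier orbitals lies closer in energy? The gap from the HOMO of partner B to the LUMO of partner A at B3LYP-D3(BJ)/def2-SVP, 4.2 eV, is smaller than the gap from the HOMO of partner A to the LUMO of partner B at B3LYP-D3(BJ)/def2-SVP, 4.9 eV.

How long are the new bonds at the saddle point? The calculation finds lengths of 2.38 Å for C1-S8 and 2.60 Å for O3-C4 at the transition state. The closed ring has C1-S8 measuring 1.77 Å at the product end of the path and O3-C4 measuring 1.46 Å.

How far has each bond come, and does charge pass between the partners? Bond orders are Wiberg bond orders in the IAO basis and charges are IAO charges, at B3LYP-D3(BJ)/def2-SVP. The optimised structure has a bond order of 0.30 for C1-S8 at the transition state and a bond order of 0.13 for O3-C4. C1-S8 has covered 28% of the way to its product bond order, and O3-C4 has covered 14% of the way to its product bond order. Along the path O3-C4 lags behind C1-S8. In the bonds of the two partners, the same structure has a bond order of 2.07 for C1-N2 at the transition state, a bond order of 1.56 for S8-C4 and a bond order of 1.47 for N2-O3. As for charge, partner B has given up 0.03 e of charge at the transition state.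

Where does this point lie between the two ends? The two forming bonds have made 21% of their change in bond order on average at the transition state. The transition state is early, and the path runs in one stage.

How high is the climb to that point? What follows is free energy (low modes after Grimme, 1 M) at ωB97X-D/def2-SVP on geometries from B3LYP-D3(BJ)/def2-SVP in the gas phase, with each barrier counted from the complex of the two partners, wherever nothing else is named. The calculation gives the step a barrier that comes to 12.5 kcal/mol above the complex of the two partners, in free energy (low modes after Grimme, 1 M) at ωB97X-D/def2-SVP//B3LYP-D3(BJ)/def2-SVP in the gas phase.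

Where does the step end? The computed path closes the ring with a reaction energy of -29.4 kcal/mol between the minima at the two ends of the path, in free energy (low modes after Grimme, 1 M) at ωB97X-D/def2-SVP//B3LYP-D3(BJ)/def2-SVP in the gas phase.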